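`COC(=O)[C:11]1=[C:7](C(C)=O)[C@H:3]2[CH:2]=[CH:5][C@@H:9]1[CH2:8][CH2:6]2`

The ester group sits on C11 and the acetyl group on C7, and these two carbons share a double bond in the reactant. C11 is bonded to the bridgehead C9, and C7 is bonded to the bridgehead C3. C3 also carries C2 and C6, while C9 also carries C5 and C8. C2 and C5 share the second double bond, and C6 and C8 make up a saturated two-carbon bridge. The reaction as drawn is `COC(=O)[C:11]1=[C:7](C(C)=O)[C@H:3]2[CH:2]=[CH:5][C@@H:9]1[CH2:8][CH2:6]2>>COC(=O)[c:11]1[c:7](C(C)=O)[cH:3][cH:2][cH:5][cH:9]1.[CH2:8]=[CH2:6]`. As drawn, from left to right, this step is a retro-Diels-Alder loss of an alkene from a bicyclooctadiene to an arene. Two bonds break, C3-C6 and C9-C8. The two-carbon bridge leaves as ethylene, and C11, C7, C3, C2, C5 and C9 end up as a benzene ring with the ester and acetyl groups on neighbouring carbons.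

The forecaster reasoned that the new benzene ring would make the step release a great deal of energy. It concluded that the transition state should sit early, on the reactant side of the path. The forecaster judged that the barrier would be set mostly by the cost of stretching the two bonds, and that the gain from the new ring would hold it down. The forecaster argued that the acetyl group on C7 should be the better stabilizer of what develops at C7 and C3. The forecaster expected C3-C6 to lengthen slightly ahead of C9-C8. The forecaster expected a single continuous stage through one transition state, with no intermediate.

Now to the calculation. The level is B3LYP-D3(BJ)/def2-SVP in the gas phase and the energies are given in electronic energy, unless something else is named; a barrier is counted from the minimum at the reactant end of the path; by bond order is meant the Wiberg bond order in the IAO basis, by charge the IAO charge.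

At the bridgeheads C3 and C9, 1% into the stretch of the path in which the bonds change, the electronic energy at B3LYP-D3(BJ)/def2-SVP in the gas phase stands at 5.2 kcal/mol above the minimum at the reactant end of the path; C3-C6 is 1.70 Å long (bond order 0.89), C9-C8 is 1.66 Å long (0.91).

Where on the path does the transition state lie? The transition state comes at 44% of the stretch of the path in which the bonds change. The blind forecast that the transition state would be early does not hold: judged by how far the bond changes have come at the transition state, 51% on average (under 40% early, over 60% late), the transition state is central; the per cent of the stretch says where it lies on the way, which is another measure.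

How high is the climb? One figure is a barrier in electronic energy above the minimum at the reactant end of the path at ωB97M-V/def2-TZVP//B3LYP-D3(BJ)/def2-SVP in the gas phase that comes to 35.2 kcal/mol. The other is a barrier in electronic energy above the minimum at the reactant end of the path at B3LYP-D3(BJ)/def2-SVP in the gas phase that comes to 28.7 kcal/mol. The blind forecast of 34.0 kcal/mol for the barrier in electronic energy above the minimum at the reactant end of the path at B3LYP-D3(BJ)/def2-SVP in the gas phase lies 5.3 kcal/mol over the calculated value.

On the shape of the climb, the blind forecast that the path would run in one stage holds: the path runs in one stage.

Do C3-C6 and C9-C8 change one after the other? The forecast that C3-C6 would change before C9-C8 along the path does not hold: along the path C3-C6 and C9-C8 change together. C3-C6 reaches half of its change at 43% of the stretch of the path in which the bonds change, and C9-C8 reaches half of its change at 45% of that stretch. C3-C6 and C9-C8 are about equally far along at the transition state.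

At C3 and C9 once more, 49% into the stretch of the path in which the bonds change, the electronic energy at B3LYP-D3(BJ)/def2-SVP in the gas phase stands at 28.4 kcal/mol above the minimum at the reactant end of the path; C3-C6 is 2.17 Å long (bond order 0.39), C9-C8 is 2.13 Å long (0.42). The point at 49% of that stretch is not the path's end: its energy stands 31.9 kcal/mol above the minimum at the product end of the path. The calculation gives a -3.5 kcal/mol reaction energy in electronic energy between the minima at the two ends of the path at B3LYP-D3(BJ)/def2-SVP in the gas phase. At this level and between these minima, the result falls short of the forecast that a great deal of energy would be released.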